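`FC(F)(F)/[CH:6]=[CH:9]/[CH:3]=[CH2:4].CNC(=O)[CH:8]=[CH2:7]`

Six atoms make up the ring in which the bonds change at the transition state: C4, C3, C9 and C6 of the diene `FC(F)(F)/[CH:6]=[CH:9]/[CH:3]=[CH2:4]`, and C7 and C8 of the amide `CNC(=O)[CH:8]=[CH2:7]`. The trifluoromethyl group stands on C6 at one end of the diene, and C4 is the methylene end at the other. In the amide the carbonyl group stands on C8, and C7 is a methylene end. On every path C3-C9 rises to a double bond, while C4-C3, C9-C6 and C7-C8 each drop to a single bond.

The fork lies in the two new bonds. Either end of the diene can meet either end of the amide's double bond. Pairing C4 with C8 and C6 with C7 gives the meta ring, with C4-C8 and C6-C7 as new bonds; the two substituted ring atoms then stand one methylene apart. Pairing C4 with C7 and C6 with C8 gives the ortho ring, with C4-C7 and C6-C8 as new bonds; the two substituted ring atoms are then neighbours. Each pairing goes by two names, endo and exo, and each name ends in its own stereoisomer: endo meta in `CNC(=O)[C@H]1CC=C[C@@H](C(F)(F)F)C1`, endo ortho in `CNC(=O)[C@@H]1CCC=C[C@@H]1C(F)(F)F`, exo ortho in `CNC(=O)[C@H]1CCC=C[C@@H]1C(F)(F)F` and exo meta in `CNC(=O)[C@@H]1CC=C[C@@H](C(F)(F)F)C1`.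

That makes four paths from one pair of molecules. How far has each new bond come at its transition state? How high does each barrier stand? Do the four separate, or do some lie too close to call? And what at the transition state goes along with the barrier?

In what follows, the charges are IAO charges and the bond orders are of Wiberg's kind, in the IAO basis, at B3LYP-D3(BJ)/def2-SVP. Start with the meta pairing: C4-C8 stands at 30% of its change in bond order at the transition state of the endo meta path, and C6-C7 stands at 40% of its change in bond order. Its exo counterpart comes next: C4-C8 stands at 30% of its change in bond order at the transition state of the exo meta path, and C6-C7 stands at 40% of its change in bond order. The ortho pairing joins other atoms: C4-C7 stands at 44% of its change in bond order at the transition state of the endo ortho path, and C6-C8 stands at 28% of its change in bond order. Its exo counterpart has the same two bonds: C4-C7 stands at 44% of its change in bond order at the transition state of the exo ortho path, and C6-C8 stands at 28% of its change in bond order. As to position along the reaction coordinate, the transition state is early in all four paths.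

How high, then, do these saddle points stand? Energies are given in electronic energy at ωB97M-V/def2-TZVP//B3LYP-D3(BJ)/def2-SVP in the gas phase, unless something else is named, and a barrier is counted from the separated molecules. The calculation gives a 17.5 kcal/mol barrier in electronic energy above the separated molecules at ωB97M-V/def2-TZVP//B3LYP-D3(BJ)/def2-SVP in the gas phase on the endo meta path. Next stands a 15.3 kcal/mol barrier in electronic energy above the separated molecules at ωB97M-V/def2-TZVP//B3LYP-D3(BJ)/def2-SVP in the gas phase on the endo ortho path. Beside these comes a 16.2 kcal/mol barrier in electronic energy above the separated molecules at ωB97M-V/def2-TZVP//B3LYP-D3(BJ)/def2-SVP in the gas phase on the exo ortho path. The fourth saddle point shows a 17.0 kcal/mol barrier in electronic energy above the separated molecules at ωB97M-V/def2-TZVP//B3LYP-D3(BJ)/def2-SVP in the gas phase on the exo meta path. Across the fork within the endo name, from the endo meta path to the endo ortho path the barrier in electronic energy above the separated molecules at ωB97M-V/def2-TZVP//B3LYP-D3(BJ)/def2-SVP in the gas phase goes down by 2.2 kcal/mol, from 17.5 kcal/mol to 15.3 kcal/mol. Set against the remaining meta path, from the endo ortho path to the exo meta path the barrier in electronic energy above the separated molecules at ωB97M-V/def2-TZVP//B3LYP-D3(BJ)/def2-SVP in the gas phase goes up by 1.7 kcal/mol, from 15.3 kcal/mol to 17.0 kcal/mol. For the exo pair, the barrier in electronic energy above the separated molecules at ωB97M-V/def2-TZVP//B3LYP-D3(BJ)/def2-SVP in the gas phase on the exo meta path, 17.0 kcal/mol, and that on the exo ortho path, 16.2 kcal/mol, are about the same. The four paths together show a range of 2.2 kcal/mol between the lowest and the highest value of the barrier in electronic energy above the separated molecules at ωB97M-V/def2-TZVP//B3LYP-D3(BJ)/def2-SVP in the gas phase in the series.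

What of the two ortho paths side by side? The barrier in electronic energy above the separated molecules at ωB97M-V/def2-TZVP//B3LYP-D3(BJ)/def2-SVP in the gas phase of the exo ortho path and that of the endo ortho path lie 0.9 kcal/mol apart, which counts as about the same, and the endo ortho path and the exo ortho path lie too close to name a winner.

For the four products, in rising order of the reaction energy in electronic energy between the separate, relaxed molecules of the two sides at ωB97M-V/def2-TZVP//B3LYP-D3(BJ)/def2-SVP in the gas phase: the exo meta path, -49.2 kcal/mol, and the exo ortho path, -49.2 kcal/mol, and the endo meta path, -48.7 kcal/mol, about the same; the endo ortho path, -46.1 kcal/mol.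

The atom to look at in the transition states is C6, the carbon that carries the trifluoromethyl group. In rising order of the charge on C6 at the transition state: the endo ortho path, -0.20 e, and the exo ortho path, -0.20 e, about the same; the endo meta path, -0.17 e, and the exo meta path, -0.17 e, about the same. Does the barrier go along with the charge on C6 at the transition state? Among the four paths, in every pair that differs in both, the lower barrier in electronic energy above the separated molecules at ωB97M-V/def2-TZVP//B3LYP-D3(BJ)/def2-SVP in the gas phase goes with the more negative charge on C6 at the transition state.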